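Ethyl member: `CC[c:6]1[n:8][s:1][c:2](=O)[o:7]1>>CC[C:6]#[N+:8][S-:1].O=[C:2]=[O:7]`. 2-chlorophenyl member: `O=[c:2]1[o:7][c:6](-c2ccccc2Cl)[n:8][s:1]1>>O=[C:2]=[O:7].Clc1ccccc1[C:6]#[N+:8][S-:1]`.

Taken from left to right as drawn, each of the two reactions is a loss of carbon dioxide from a 1,3,4-oxathiazol-2-one to a nitrile sulfide.

The single change between the two structures is the group on C6: ethyl in the ethyl member, 2-chlorophenyl in the 2-chlorophenyl member. Left-hand side of each reaction: one molecule with a five-membered ring. Its ring atoms, in order, are S1, C2, O7, C6 and N8, and C2 also carries a carbonyl oxygen. Right-hand side of each: two molecules. One is carbon dioxide, made up of C2, O7 and that carbonyl oxygen. The other is an open chain of C6, N8 and S1, with a formal plus charge on N8 and a formal minus charge on S1. Same bond changes in both members: C6-O7 breaks and S1-C2 breaks, and the ring is gone. C2-O7 rises to a double bond, and C6-N8 is drawn as a triple bond on the right-hand side. Now the group: it sits directly on C6, an atom whose bonds change, on both sides. On the left C6 is the ring atom between O7 and N8; on the right it is the end of the chain. In the ethyl member a methylene carbon is the atom bonded to C6. In the 2-chlorophenyl member it is a benzene ring carbon, and the chlorine stands on the ring carbon next to that one.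

Reaction energies are ranked with their signs, the more negative being the lower, and not ranked at 1.0 kcal/mol or less apart; structures are not part of the comparison: reactants and products are those optimised at B3LYP-D3(BJ)/def2-SVP for both levels; the four reaction energies are electronic energies, computed for the gas phase; right-hand side less left-hand side, taken between the separate, relaxed molecules of the two sides: that is either member's reaction energy. At B3LYP-D3(BJ)/def2-SVP, 15.4 kcal/mol is computed as the reaction energy of the ethyl member, 10.4 kcal/mol as that of the 2-chlorophenyl member; the 2-chlorophenyl member's reaction energy is the lower of the two, by 5.0 kcal/mol. At B3LYP-D3(BJ)/def2-TZVP the reaction energy of the ethyl member is 12.8 kcal/mol and that of the 2-chlorophenyl member 7.4 kcal/mol; the two differ by 5.4 kcal/mol, with the 2-chlorophenyl member the lower. The difference, the 2-chlorophenyl member's reaction energy less the ethyl member's, is what a formal exchange would cost or give: the 2-chlorophenyl member's reaction forwards together with the ethyl member's backwards. From B3LYP-D3(BJ)/def2-SVP to B3LYP-D3(BJ)/def2-TZVP, -2.6 kcal/mol is the shift of the ethyl member's reaction energy and -3.0 kcal/mol that of the 2-chlorophenyl member's; the difference between the two changes by 0.4 kcal/mol, from -5.0 kcal/mol to -5.4 kcal/mol. The count for this class covers 189 pairs built from 157 reactions: the median shift of a reaction energy is 3.0 kcal/mol in size, the median change of a difference 0.1 kcal/mol; eight in ten differences change by 0.2 kcal/mol or less; ranking is possible at B3LYP-D3(BJ)/def2-SVP for 50 pairs: at B3LYP-D3(BJ)/def2-TZVP the ranking comes out the same in 42, opposite in none, too close to call in 8; the pairs counted for the class include this pair. On a further pair from this class, no correction is applied: the difference at B3LYP-D3(BJ)/def2-SVP is taken over at B3LYP-D3(BJ)/def2-TZVP, and eight times out of ten that misses by 0.2 kcal/mol or less; in 42 of the 50 ranked pairs the lower member stays the same; for a single reaction energy the median shift is 3.0 kcal/mol: at least twice a difference's 0.1 kcal/mol; what is measured is the change of level, not the error of either level. In this pair the difference changes by 0.4 kcal/mol, outside the rule's 0.2 kcal/mol; the 2-chlorophenyl member stays the lower member, at B3LYP-D3(BJ)/def2-SVP and at B3LYP-D3(BJ)/def2-TZVP.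

How often such an estimate holds was counted on some computed cases of the class; for further cases it may hold less often.

On the same geometries the more reliable ωB97M-V/def2-TZVP gives reaction energies of +21.6 kcal/mol for the ethyl member and +17.9 kcal/mol for the 2-chlorophenyl member.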